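`O(C)C1CCN(CC1)c1n[c:1]([O:9]C)[c:5](c(n1)OC)[NH:7][C:8](=[O:4])[CH2:3][CH:2]1CCCCC1`

The pyrimidine ring stays the same on both sides of this step: a methoxy group on each side of C5, the methoxypiperidine on the ring carbon between the ring nitrogens, and the cyclohexylmethyl arm on C8 all keep their bonds. `O(C)C1CCN(CC1)c1n[c:1]([O:9]C)[c:5](c(n1)OC)[NH:7][C:8](=[O:4])[CH2:3][CH:2]1CCCCC1` You asked what it costs to turn this amide, and the moving part is C8-N7, the bond from the carbonyl carbon to the nitrogen that carries H7. What happens here is a turn around the carbon-nitrogen bond in an N-aryl amide. Hold the two sides apart by their labels. In the form it leaves H7 stands on the side of O4, and in the form it reaches C5 does. The geometries and energies were taken from OrbMol v2, a neural network potential.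

The forecaster had the drawing, the type of step and a note on the start, and no number, and it began from the amide bond, reasoning that turning C8-N7 would break the overlap between the nitrogen lone pair and the carbonyl. It took the form it leaves for the less favoured cis-type amide, with C5 opposite O4 and beside C3, and it placed that form above the form it reaches, which shortened the climb by the gap. The methoxy group on each side of C5 led it to stand the ring roughly perpendicular to the amide plane, limiting competition for the lone pair, while the electron-poor ring still pulled on the nitrogen and weakened the amide conjugation slightly. It judged that the cyclohexylmethyl arm pressed on the ring in the form it leaves, lifting that minimum a little further. At the saddle point it pictured a pyramidal nitrogen with its lone pair in the nodal plane of the carbonyl, and a methoxy oxygen beside C5 touching H7 too weakly to matter much. It then started from an ordinary secondary amide in the gas phase, took something off for the aryl group, the strain and the higher starting point, and pictured the axis stretching toward a plain single bond from a trigonal carbon to nitrogen.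

Now the calculation. The scale is gas-phase electronic energy, from the first minimum, except where stated. The turn takes a climb of 14.7 kcal/mol in electronic energy to the saddle point and carries 14.5 kcal/mol as the free energy of activation at 298 K and one atmosphere (low modes treated after Grimme). The path began from one starting conformer. For the barrier in electronic energy the forecast was 14.0 kcal/mol, 0.7 kcal/mol too low. Turn next to the gap the forecaster pictured: the end minus the start comes to -0.8 kcal/mol in electronic energy, and the two count as level. In free energy at 298 K, end minus start is -1.3 kcal/mol.

Follow the atoms along the path. At the saddle point the torsion angle O4-C8-N7-H7 comes to 49°; it is about 5° in the form it leaves and about 170° in the form it reaches. The dihedral angle O4-C8-N7-C5 reads -71° at the transition state, against about 170° in the form it leaves and about 5° in the form it reaches. At the transition state both groups on N7 lean toward O4, one on each face of the carbonyl plane. C8-N7 is 1.37 Å in the form it leaves, 1.46 Å at the saddle point and 1.37 Å in the form it reaches. On the axis at the saddle point the forecaster named 1.44 Å, which is 0.02 Å too short. The angle sum at N7 reads about 330° at the saddle, against 358° in the form it leaves and 358° in the form it reaches. The ring answers too. The tilt about C5-N7, counted from flat, reads about 40° at the saddle point, against about 75° in the form it leaves and about 75° in the form it reaches. O9 is the methoxy oxygen on C1, the ring atom beside C5. The distance H7···O9 stands at 2.2 Å at the saddle, against 2.8 Å in the form it leaves and 2.8 Å in the form it reaches. C3 is the methylene between C8 and the cyclohexane ring. C8-C3 turns as well on the way, and the torsion angle N7-C8-C3-C2 reads -170° in the transition structure, against about -105° in the form it leaves and about 125° in the form it reaches.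

Keep two notes beside these numbers. OrbMol v2 was trained to match ωB97M-V with def2-TZVPD. The other note concerns the search. Just one of the two ways over the top was followed.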